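Every bond present at the start is still present at the end, and each molecule here is drawn alike on both sides of the step. In each the step is a biaryl-type turn through the plane. All the figures that follow belong to one computational treatment. The origin of both energies and geometries is OrbMol v2 (a neural network potential).

The first case is `[C@@H]1(CO1)Cc1cc[c:4]([c:3]([cH:8]1)-[c:6]1[c:2](ccc(C[C@@H]2OC2)[cH:7]1)O)[OH:5]`, compound P, a biphenyl joined through C3-C6. Each ring carries a hydroxy group on a carbon beside the axis and an epoxide on a methylene link, and the two halves hold the same groups at the same places. Around C3-C6 of compound P, C8 bears a hydrogen, C4 bears a hydroxy group, C7 bears a hydrogen and C2 bears a hydroxy group. At the top of the barrier C4 of compound P faces C7 and C8 faces C2. The twist of one ring against the other of compound P reads 0° at the top of the barrier, against about 55° in the starting form and about 55° in the final form. At the top of the barrier, where C4 of compound P meets C7, O5···H7 is down to 1.95 Å.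

In `c1cc2c(cccc2)c(-c2c(c(c([c:12]([c:16]([cH:9]2)-[c:13]2[c:11]3[cH:10]cccc3cc[cH:15]2)O)O)=O)O)c1`, compound Q, C13-C16 joins a naphthyl group to a tropolone ring that carries further hydroxy groups, and a second naphthyl group sits on the ring carbon beyond C9. Next to the axis of compound Q, C15 bears a hydrogen, C11 belongs to a fused ring, C9 bears a hydrogen and C12 bears a hydroxy group. The fused carbon C11 is bonded to the ring carbon holding H10, and C9 holds H9. Going through the plane brings C11 of compound Q past C9 and C15 past C12. The twist about C13-C16 of compound Q moves from about 75° through 14° at the top of the barrier to about 70°. At the top of the barrier, where C11 of compound Q meets C9, H10···H9 is down to 1.61 Å.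

The third case, `[nH]1c2c(cc(/C(N)=N/[H])cc2)nc1-c1cc([C@@H](C(O)=O)CC(O)=O)[cH:23][c:18](-[c:24]2[cH:20]ccc(Cl)[c:19]2[Cl:17])[c:21]1O`, compound R, has C24-C18 between a dichlorophenyl ring and a phenol ring. The phenol ring also holds a benzimidazole with an amidine group on the carbon beside C21, and a succinic acid unit on the carbon beside C23. Around C24-C18 of compound R, C20 bears a hydrogen, C19 bears a chlorine, C23 bears a hydrogen and C21 bears a hydroxy group. The second chlorine sits on the carbon next to C19, on the side away from the axis. Going through the plane brings C19 of compound R past C23 and C20 past C21. In the starting form the angle between the two ring planes of compound R is about 65°, at the top of the barrier 0°, in the final form about 65°. Where C19 of compound R passes C23, Cl17···H23 closes to 2.17 Å at the top of the barrier.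

How, then, do the barriers of these molecules rank? The scale is gas-phase electronic energy, from the first minimum. The calculation shows an 8.0 kcal/mol barrier for compound P and a barrier of 14.9 kcal/mol for compound R. Beside these stands a 23.0 kcal/mol barrier for compound Q. Each barrier comes from one starting conformer only. The end minus the start of compound P is 0.4 kcal/mol, too little to call one the lower. Each molecule has one computed transition state here, and others may exist. End minus start of compound Q is 0.2 kcal/mol, too little to call one the lower. The potential aims to copy ωB97M-V/def2-TZVPD. The end minus the start of compound R is 0.3 kcal/mol, too little to call one the lower. From the lowest barrier to the highest the order is compound P, compound R, compound Q. That ordering is taken over whole molecules, with every group drawn above present in the calculation. These molecules differ in more than the groups next to the axis.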